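What could the forecaster see? The structures, the list of bonds that change, the level and the medium. What could it not see? Any number from the calculation. So put yourself in that seat and read the molecules as drawn. Partner A is `[O:10]=[CH:7][CH2:5][OH:2]`, which bears H2, O2, C5, C7 and O10, and partner B is `C[C:6](C)=[NH:9]`, which bears C6 and N9. In partner A, H2 is on O2, O2 is on C5, and C5 is joined to C7, the carbonyl carbon that carries O10. Partner B has a carbon-nitrogen double bond between C6 and N9, with two methyl groups on C6.

Which bonds have to change? C5-C7 breaks and O2-H2 breaks. O10-H2, C6-C7 and N9-C7 form, and that closes a three-membered ring of C6, N9 and C7. C5 leaves with O2 as formaldehyde, and C5-O2 rises to a double bond. C7-O10 and C6-N9 each drop to a single bond.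

What would you make of all that? The forecaster reasoned that none of these changes would be easy in isolation. It expected no good leaving group to assist the break of C5-C7. It thought the shift of H2 from O2 to O10 would demand considerable stretching. From this the forecaster guessed a figure for the barrier above the complex. It reasoned that C5-C7 would have to be nearly severed and H2 largely transferred before the ring could form, so it expected a late transition state. It expected C5-C7 and O2-H2 to be stretched there, and it guessed a length for each.

Now, how high is the climb? What follows is electronic energy at ωB97M-V/def2-TZVP on geometries from B3LYP-D3(BJ)/def2-SVP in the gas phase wherever nothing else is named, with each barrier counted from the complex of the two partners. One figure from the calculation is a 54.1 kcal/mol barrier in electronic energy above the separated molecules at B3LYP-D3(BJ)/def2-SVP in the gas phase. Above the complex, the calculation has a 70.9 kcal/mol barrier in electronic energy above the complex of the two partners at ωB97M-V/def2-TZVP//B3LYP-D3(BJ)/def2-SVP in the gas phase. The blind forecast of 70.0 kcal/mol for the barrier in electronic energy above the complex of the two partners at ωB97M-V/def2-TZVP//B3LYP-D3(BJ)/def2-SVP in the gas phase was 0.9 kcal/mol too low, which counts as a hit. Between the two ends of the path stands a 19.4 kcal/mol reaction energy in electronic energy between the minima at the two ends of the path at ωB97M-V/def2-TZVP//B3LYP-D3(BJ)/def2-SVP in the gas phase.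

What does each partner pay on the way up? The electronic distortion energy of partner B at B3LYP-D3(BJ)/def2-SVP in the gas phase, 11.9 kcal/mol, is smaller than that of partner A, 87.0 kcal/mol. Against that cost stands an electronic interaction energy of -44.7 kcal/mol between the two distorted partners at the transition state at B3LYP-D3(BJ)/def2-SVP in the gas phase. And the frontier orbitals, which pairing do you look at? The gap from the HOMO of partner A to the LUMO of partner B at B3LYP-D3(BJ)/def2-SVP, 7.9 eV, is larger than the gap from the HOMO of partner B to the LUMO of partner A at B3LYP-D3(BJ)/def2-SVP, 5.7 eV.

Now turn to the saddle point itself. Charges are IAO charges and bond orders are Wiberg bond orders in the IAO basis, at B3LYP-D3(BJ)/def2-SVP. How many stages does the path have? The path runs in one stage. Take the bond that gives up its hydrogen. The path carries it from an O2-H2 distance of 0.97 Å at the reactant end of the path to an O2-H2 distance of 1.66 Å at the transition state. The forecast of 1.30 Å for O2-H2 was 0.36 Å too short. Where has H2 arrived? The optimised structure has an O10-H2 distance of 1.01 Å, and the value to compare it with is an O10-H2 distance of 0.98 Å at the product end of the path. Now the carbon-carbon bond of partner A, which runs from a C5-C7 distance of 1.50 Å at the reactant end of the path to a C5-C7 distance of 2.01 Å at the transition state. The forecast of 2.20 Å for C5-C7 was 0.19 Å too long.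

What about the ring? The saddle point has an N9-C7 distance of 1.51 Å, beside an N9-C7 distance of 1.47 Å at the product end of the path. For the other ring bond you find a C6-C7 distance of 2.05 Å at the transition state, beside a C6-C7 distance of 1.48 Å at the product end of the path. The three bonds that shift in order show a C5-O2 bond order of 1.52 at the transition state, a C7-O10 bond order of 1.10 and a C6-N9 bond order of 1.17.

Where does the charge go? At C7 the calculation has C7 with a charge of 0.26 e at the reactant end of the path and C7 with a charge of 0.08 e at the transition state. At O10 you see O10 with a charge of -0.39 e at the reactant end of the path and O10 with a charge of -0.51 e at the transition state. At N9 the pair is N9 with a charge of -0.46 e at the reactant end of the path and N9 with a charge of -0.36 e at the transition state.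

How far has each bond come? O2-H2 stands at 91% of its change in bond order, and O10-H2 stands at 89% of its change in bond order. N9-C7 stands at 92% of its change in bond order. C5-C7 stands at 57% of its change in bond order, and C6-C7 stands at 42% of its change in bond order. Along the path O10-H2 and O2-H2 change together. On average the several forming and breaking bonds stand at 74% of their change in bond order at the transition state. And where on the path does the transition state stand? The blind forecast that the transition state would be late holds: the transition state is late.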